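`C[O:6][N:7](N)/[CH:8]=[CH:4]\[C:3](N)=[O:2]`

Let us put the bonds on the board. Two bonds have to be made: C3-O6 forms and C4-O2 forms. One bond goes: N7-O6 breaks. The starting material is `C[O:6][N:7](N)/[CH:8]=[CH:4]\[C:3](N)=[O:2]` and what we want to arrive at is `C[O:6][C:3]1(N)[O:2][CH:4]1/[CH:8]=[N:7]/N`.

We read the drawing of the reactant. O6 carries a methyl group and is attached to N7. N7 also carries an amino group and is attached to C8. C8 is doubly bonded to C4, and C4 is attached to the amide carbon C3, which holds O2 and its own amino group. In the product the methoxy oxygen O6 stands on C3, and O2, C3 and C4 make up a ring of three atoms. Within that ring C3-O2 drops to a single bond. Outside it C8-C4 drops to a single bond, and N7-C8 rises to a double bond. At the transition state the reacting atoms form a ring of six atoms: O6, N7, C8, C4, C3 and O2.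

Our questions, then. Do the three bonds change in one go or one by one, and in which sequence? Where on the path does the transition state lie? How high is the barrier?

Two conventions go on the side of the board. On energies, barriers are counted from the minimum at the reactant end of the path; unless something else is named they are given in electronic energy, in the gas phase, at B3LYP-D3(BJ)/def2-SVP. On bonding, the bond orders are of Wiberg's kind, in the IAO basis.

Now we walk the path from the reactant end. At our opening stop we look at the methoxy oxygen, at its link to nitrogen and at its distance to the amide carbon: 24% into the stretch of the path in which the bonds change, the electronic energy at B3LYP-D3(BJ)/def2-SVP in the gas phase stands at 27.5 kcal/mol above the minimum at the reactant end of the path; C3-O6 is 2.26 Å long (bond order 0.09), C4-O2 is 2.36 Å long (0.07), N7-O6 is 1.92 Å long (0.55).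

Next we ask where the top is. In the calculation, the transition state comes at 56% of the stretch of the path in which the bonds change. The height at that place is a barrier in electronic energy above the minimum at the reactant end of the path at B3LYP-D3(BJ)/def2-SVP in the gas phase that comes to 43.5 kcal/mol. Beside it we write the second value for the same geometry, a barrier in electronic energy above the minimum at the reactant end of the path at ωB97M-V/def2-TZVP//B3LYP-D3(BJ)/def2-SVP in the gas phase that comes to 50.8 kcal/mol.

Beyond the top, the thing to look at is the small ring. How close has the former carbonyl oxygen O2 come to C4, and what remains between O6 and N7? The computed path has a stop on the product side of the summit: 76% into the stretch of the path in which the bonds change, the electronic energy at B3LYP-D3(BJ)/def2-SVP in the gas phase stands at 35.2 kcal/mol above the minimum at the reactant end of the path; C3-O6 is 1.45 Å long (bond order 0.84), C4-O2 is 2.02 Å long (0.48), N7-O6 is 2.41 Å long (0.04).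

That leaves the question of sequence, which we take pair by pair. For the departing bond and the new bond at the amide carbon, along the path C3-O6 lags behind N7-O6. For the two new bonds, along the path C4-O2 lags behind C3-O6.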